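Seeing the two structures side by side, one would expect the first question to be what it should cost to open this small ring. The step as drawn, for later me: `COC(=O)c1ccc([C:7]2=[CH:9][C:4](=O)[C@H:3]2C)cc1>>COC(=O)c1ccc(/[C:7]([CH:9]=[C:4]=O)=[CH:3]/C)cc1`.

Left side first. The ring has four atoms: C7, C9, C4 and C3. C7 and C9 share the ring double bond, C4 is the carbonyl carbon, and C3 is the saturated carbon with the methyl group and one hydrogen. C3 closes the ring back to C7. C7 also carries the benzene ring, and that ring has the methyl ester group para to C7. On the right side the four-membered ring is gone. C4-C3 breaks, and C4 is left with its oxygen and C9 as neighbours, the central carbon of a ketene. C4-C9 rises to a double bond, C9-C7 drops to a single bond, and C7-C3 rises to a double bond with the aryl group at C7 and the methyl group at C3.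

As drawn, from left to right, this step is an electrocyclic ring opening of a cyclobutenone to a vinylketene.

The forecaster reasoned that C4-C3 would have to stretch before the developing overlap in the four-electron system could pay for the stretching. It reasoned that the carbonyl oxygen lone pair and the forming ketene should ease the electron redistribution. The aryl group on C7 should add some delocalization at the transition state, and the para ester group should enhance it slightly. The methyl group on C3 was expected to have a small effect. The forecaster concluded that the barrier should lie somewhat below that of a plain ring lacking the carbonyl and the substituents. The forecaster expected C4-C3 to be clearly stretched at the saddle point, with the ring partly twisted and the ketene still short of linear. The forecaster pictured that saddle point midway along the path.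

Now the calculation. The path runs in one stage, and the transition state has a single imaginary frequency of 566i cm-1.

How far does the breaking bond stretch to get there? It starts from a C4-C3 distance of 1.57 Å at the reactant end of the path and stands at a C4-C3 distance of 2.11 Å at the transition state. The forecast of 2.10 Å for C4-C3 was 0.01 Å too short, which counts as a hit.

Next, the atoms at the two ends of that bond. Charges are IAO charges and bond orders are Wiberg bond orders in the IAO basis, at B3LYP-D3(BJ)/def2-SVP. The carbonyl end shows C4 with a charge of 0.37 e at the reactant end of the path, then C4 with a charge of 0.40 e at the transition state. The methyl-bearing end shows C3 with a charge of -0.15 e at the reactant end of the path, then C3 with a charge of -0.20 e at the transition state.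

How far have the bonds come at the saddle point? The optimised structure has C4-C3 with a bond order of 0.41, C4-C9 with a bond order of 1.36 and C7-C3 with a bond order of 1.29. Alongside these stands C9-C7 with a bond order of 1.33. C4-C3 has covered 58% of the way to its product bond order. As for where the saddle point sits on the path, the blind forecast that the transition state would be central holds: the saddle point is central.

That leaves the energies. Energies are given in electronic energy at ωB97M-V/def2-TZVP//B3LYP-D3(BJ)/def2-SVP in the gas phase, unless something else is named, and a barrier is counted from the minimum at the reactant end of the path. The step as a whole carries a 1.4 kcal/mol reaction energy in electronic energy between the minima at the two ends of the path at ωB97M-V/def2-TZVP//B3LYP-D3(BJ)/def2-SVP in the gas phase. The climb comes out as a 31.4 kcal/mol barrier in electronic energy above the minimum at the reactant end of the path at ωB97M-V/def2-TZVP//B3LYP-D3(BJ)/def2-SVP in the gas phase. The blind forecast of 27.0 kcal/mol for the barrier in electronic energy above the minimum at the reactant end of the path at ωB97M-V/def2-TZVP//B3LYP-D3(BJ)/def2-SVP in the gas phase was 4.4 kcal/mol too low.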